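`CC(C)(C)C[S:1][O:9][CH2:8][C:2]#[C:4]C`

Sulfur S1 carries a neopentyl group and a single bond to O9. O9 sits on the methylene carbon C8, C8 is joined to the alkyne carbon C2, and the far alkyne carbon C4 bears a methyl group. The step as drawn is `CC(C)(C)C[S:1][O:9][CH2:8][C:2]#[C:4]C>>CC(C)(C)C[S@@:1]([C:4](C)=[C:2]=[CH2:8])=[O:9]`.

As drawn, from left to right, this step is a [2,3]-sigmatropic rearrangement of a propargylic sulfenate to an allenyl sulfoxide.

What has to change? C4-S1 forms and C8-O9 breaks, while the drawn product has double bonds at C2-C8 and O9-S1, and a double bond at C4-C2 in place of the triple bond. At the transition state the reacting atoms form a ring of five atoms.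

What should pay for all this? The forecaster reasoned that the weak sulfur-oxygen single bond would become a strong sulfinyl bond and release a good deal of energy. It expected the exchange of a carbon-oxygen bond for a carbon-sulfur bond to be a net cost. The passage from alkyne to allene should cost slightly as well. On balance the step should be clearly downhill. The forecaster judged the cyclic transition structure geometrically easy. A barrier typical of pericyclic shifts with a soft sulfur nucleophile would follow.

A number means nothing until its terms are fixed. Here they are: what follows is electronic energy at ωB97M-V/def2-TZVP on geometries from B3LYP-D3(BJ)/def2-SVP in the gas phase wherever nothing else is named, with each barrier counted from the reactant at its lowest located minimum. On those terms the calculation gives a barrier of 24.2 kcal/mol in electronic energy above the reactant at its lowest located minimum at ωB97M-V/def2-TZVP//B3LYP-D3(BJ)/def2-SVP in the gas phase. The blind forecast of 18.0 kcal/mol for the barrier in electronic energy above the reactant at its lowest located minimum at ωB97M-V/def2-TZVP//B3LYP-D3(BJ)/def2-SVP in the gas phase came out 6.2 kcal/mol too low.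

Is bare electronic energy the right measure, or do the vibrations count? With zero-point energy the climb comes to a barrier of 22.6 kcal/mol in electronic energy with zero-point energy above the reactant at its lowest located minimum at ωB97M-V/def2-TZVP//B3LYP-D3(BJ)/def2-SVP in the gas phase. Enthalpy brings a barrier of 22.2 kcal/mol in enthalpy above the reactant at its lowest located minimum at ωB97M-V/def2-TZVP//B3LYP-D3(BJ)/def2-SVP in the gas phase. The harmonic free energy comes out as a barrier of 24.2 kcal/mol in free energy (harmonic, 1 atm) above the reactant at its lowest located minimum at ωB97M-V/def2-TZVP//B3LYP-D3(BJ)/def2-SVP in the gas phase. A change of standard state brings a barrier of 24.2 kcal/mol in free energy (harmonic, 1 M) above the reactant at its lowest located minimum at ωB97M-V/def2-TZVP//B3LYP-D3(BJ)/def2-SVP in the gas phase.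

What of the softest vibrations? The treatment of low modes after Grimme gives each vibration an entropy between that of a harmonic oscillator and that of a free rotor, closer to the rotor the softer the vibration, and it keeps zero-point energy and enthalpy harmonic. That treatment yields a barrier of 23.2 kcal/mol in free energy (low modes after Grimme, 1 atm) above the reactant at its lowest located minimum at ωB97M-V/def2-TZVP//B3LYP-D3(BJ)/def2-SVP in the gas phase. With the other standard state it yields a barrier of 23.2 kcal/mol in free energy (low modes after Grimme, 1 M) above the reactant at its lowest located minimum at ωB97M-V/def2-TZVP//B3LYP-D3(BJ)/def2-SVP in the gas phase.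

From where is the climb counted? The minimum at the reactant end of the path is a starting point of its own, and from it the calculation has a barrier of 24.2 kcal/mol in electronic energy above the minimum at the reactant end of the path at ωB97M-V/def2-TZVP//B3LYP-D3(BJ)/def2-SVP in the gas phase.

Where does the step lead? The path closes with a 0.1 kcal/mol reaction energy in electronic energy between the minima at the two ends of the path at ωB97M-V/def2-TZVP//B3LYP-D3(BJ)/def2-SVP in the gas phase. Beside it stands a 9.0 kcal/mol reaction energy in electronic energy between the minima at the two ends of the path at B3LYP-D3(BJ)/def2-SVP in the gas phase. The other count brings a -1.1 kcal/mol reaction energy in electronic energy between the separate, relaxed molecules of the two sides at ωB97M-V/def2-TZVP//B3LYP-D3(BJ)/def2-SVP in the gas phase. The blind forecast of -15.0 kcal/mol for the reaction energy in electronic energy between the separate, relaxed molecules of the two sides at ωB97M-V/def2-TZVP//B3LYP-D3(BJ)/def2-SVP in the gas phase came out 13.9 kcal/mol too low.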